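How high is the climb when `CS[c:1]1o[cH:3][cH:4][cH:8]1.c1cc(C[CH:7]=[O:9])co1>>CS[C@@:1]12O[C@@H:3]([CH:4]=[CH:8]1)[C@H:7](Cc1ccoc1)[O:9]2` runs, and what does its transition state look like?

The forecaster thought that the furan ring bearing sulfur would be a reluctant diene. Let us read the drawing slowly before any number appears. As drawn, from left to right, this step is a hetero-Diels-Alder reaction of a diene with a heterodienophile. Partner A is `CS[c:1]1[cH:8][cH:4][cH:3]o1`, which bears C1, C3, C4 and C8, and partner B is `[O:9]=[CH:7]Cc1ccoc1`, which bears C7 and O9.

Partner A is a five-membered ring with one oxygen. C1 carries the methylthio group and stands next to the ring oxygen. C3 is the other ring carbon next to that oxygen, and it carries a hydrogen. C4 and C8 complete the ring, with C8 joined to C1 and C4 joined to C3. In partner B, C7 and O9 make up the aldehyde group, and a methylene group links C7 to a second furan ring, which stays untouched in the drawing.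

Two bonds form. C3-C7 joins the unsubstituted ring carbon to the aldehyde carbon, and C1-O9 joins the aldehyde oxygen to the sulfur-bearing carbon. C7-O9 drops to a single bond, C3-C4 and C8-C1 drop to single bonds, and C4-C8 rises to a double bond. The ring oxygen of partner A ends as a bridge between C1 and C3, so the product is a bridged bicycle with the methylthio group on C1 and the furan-bearing side chain on C7. The path at hand is the exo one, and at the transition state the reacting atoms form a ring of six atoms.

What should such a pair do? The forecaster reasoned that the aldehyde would be a weak dienophile. Both reluctances should show up in the barrier. The forecaster argued that the methylthio group on C1 would make the diene more reactive and would support positive charge at C1. Charge support at C1 should then set the sequence: C3 should attack C7 first, and O9 should trail. The forecaster pictured a short C3-C7 contact and a much longer C1-O9 contact at the saddle point. The forecaster judged the transition state as a whole to be central.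

Now to the calculation, beginning with the geometry of the saddle point. The optimised structure has C3-C7 at 1.77 Å at the transition state. The forecast of 2.00 Å for C3-C7 came out 0.23 Å too long. Turn then to the oxygen end of the new ring, where the structure shows C1-O9 at 2.12 Å. The forecast of 2.60 Å for C1-O9 came out 0.48 Å too long. For scale, the same two bonds stand as C3-C7 at 1.57 Å at the product end of the path and C1-O9 at 1.46 Å.

A second measure is the bond order. Bond orders are Wiberg bond orders in the IAO basis and charges are IAO charges, at B3LYP-D3(BJ)/def2-SVP. The two forming bonds carry a bond order of 0.67 for C3-C7 at the transition state and a bond order of 0.30 for C1-O9. Around the ring, the computed orders are a bond order of 1.65 for C4-C8, a bond order of 1.15 for C3-C4 and a bond order of 1.20 for C8-C1. The carbonyl carbon and its oxygen share a bond order of 1.30 for C7-O9. How far have the two new bonds travelled? C3-C7 has made 71% of its change in bond order, and C1-O9 has made 34% of its change in bond order. On average the two forming bonds stand at 52% of their change in bond order. The blind forecast that the transition state would be central holds: this is a central transition state. The path runs in one stage.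

With the geometry settled, the energies can come in. What follows is electronic energy at ωB97M-V/def2-TZVP on geometries from B3LYP-D3(BJ)/def2-SVP in the gas phase, with each barrier counted from the separated molecules, wherever nothing else is named. Begin with the balance of the whole step, where the calculation sets a reaction energy of -1.0 kcal/mol in electronic energy between the separate, relaxed molecules of the two sides at ωB97M-V/def2-TZVP//B3LYP-D3(BJ)/def2-SVP in the gas phase.

Then the frontier orbitals. Partner A brings the HOMO of partner A at -6.0 eV at B3LYP-D3(BJ)/def2-SVP and the LUMO of partner A at -0.3 eV at B3LYP-D3(BJ)/def2-SVP. Partner B brings the HOMO of partner B at -6.5 eV at B3LYP-D3(BJ)/def2-SVP and the LUMO of partner B at -0.8 eV at B3LYP-D3(BJ)/def2-SVP. Setting each filled orbital against the empty one of the other molecule gives two gaps. The gap from the HOMO of partner B to the LUMO of partner A at B3LYP-D3(BJ)/def2-SVP, 6.2 eV, is larger than the gap from the HOMO of partner A to the LUMO of partner B at B3LYP-D3(BJ)/def2-SVP, 5.1 eV.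

What does it cost to bend the two molecules into their saddle-point shapes? The electronic distortion energy of partner B at B3LYP-D3(BJ)/def2-SVP in the gas phase, 24.6 kcal/mol, is smaller than that of partner A, 29.7 kcal/mol. The payment back is an electronic interaction energy of -37.1 kcal/mol between the two distorted partners at the transition state at B3LYP-D3(BJ)/def2-SVP in the gas phase. The 29.7 kcal/mol of electronic energy to distort partner A, the 24.6 kcal/mol of electronic energy to distort partner B and the electronic interaction energy of -37.1 kcal/mol between them add up to the barrier of 17.2 kcal/mol in electronic energy above the separated molecules at B3LYP-D3(BJ)/def2-SVP in the gas phase.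

Does a surrounding medium move the climb? For acetonitrile, the barrier, counted from the separated molecules, moves by 0.9 kcal/mol on the way from the gas phase into the SMD (solvation model based on density) continuum model of acetonitrile, at B3LYP-D3(BJ)/def2-SVP, in electronic energy: the two values count as about the same. For toluene, the barrier, counted from the separated molecules, moves by 0.9 kcal/mol on the way from the gas phase into the SMD (solvation model based on density) continuum model of toluene, at B3LYP-D3(BJ)/def2-SVP, in electronic energy: the two values count as about the same.

One question remains, the height of the climb across the methods applied to the same geometries. With the saddle point and the minima on both sides kept as optimised at B3LYP-D3(BJ)/def2-SVP, the barrier in electronic energy above the separated molecules in the gas phase comes to 17.2 kcal/mol at B3LYP-D3(BJ)/def2-SVP, 24.6 kcal/mol at B3LYP/6-31G(d), 21.6 kcal/mol at B3LYP-D3(BJ)/def2-TZVP, 21.8 kcal/mol at M06-2X/def2-TZVP and 20.0 kcal/mol at ωB97M-V/def2-TZVP. The blind forecast of 25.0 kcal/mol for the barrier in electronic energy above the separated molecules at ωB97M-V/def2-TZVP//B3LYP-D3(BJ)/def2-SVP in the gas phase came out 5.0 kcal/mol too high.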